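All four paths start from the same two molecules, the chlorodiene `Cl[C:4]([CH:8]=[CH2:2])=[CH2:3]` and the nitroalkene `C/[CH:5]=[CH:6]/[N+](=O)[O-]`. In each of them the reacting atoms form a ring of six atoms at the transition state, and each ends in a cyclohexene that carries a chlorine, a methyl group and a nitro group. The diene has two methylene ends. C3 is bonded to C4, the carbon with the chlorine; C2 is bonded to C8, which carries only hydrogen. The alkene also has two different ends: C5 bears the methyl group and C6 bears the nitro group.

That gives a fork in two senses. On the para paths C2-C6 forms and C3-C5 forms, as in `Cl[C:4]([CH:8]=[CH2:2])=[CH2:3].C/[CH:5]=[CH:6]/[N+](=O)[O-]>>C[C@@H:5]1[CH2:3][C:4](Cl)=[CH:8][CH2:2][C@H:6]1[N+](=O)[O-]`. On the meta paths the partners are swapped: C2-C5 forms and C3-C6 forms, and the product is `C[C@@H:5]1[CH2:2][CH:8]=[C:4](Cl)[CH2:3][C@H:6]1[N+](=O)[O-]`. In every case C8-C4 rises to a double bond, while C2-C8, C4-C3 and the alkene bond between C5 and C6 each drop to a single bond. Each way of pairing the ends then comes in an exo and an endo version, which makes four transition states. Three things are open. How even are the two new bonds in each transition state? How high is each barrier? How wide is the gap between the paths?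

The geometries come before the energies. A word on conventions: charges are IAO charges and bond orders are Wiberg bond orders in the IAO basis, at B3LYP-D3(BJ)/def2-SVP. For the exo para path, C3-C5 at the transition state of the exo para path, 2.12 Å, is shorter than C2-C6, 2.42 Å, and C3-C5 is further along than C2-C6 at the transition state of the exo para path. Turning to the exo meta path, C2-C5 at the transition state of the exo meta path, 2.15 Å, is shorter than C3-C6, 2.35 Å. On the endo meta path the optimised structure has C2-C5 at 2.18 Å and C3-C6 at 2.33 Å at the transition state of the endo meta path. For the endo para path, C2-C6 at the transition state of the endo para path, 2.40 Å, is longer than C3-C5, 2.14 Å, and at the transition state of the endo para path, C2-C6 is less advanced than C3-C5. As to where these saddle points lie along the way, the transition state is early in all four paths.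

Do the carbon atoms that join up carry different charges from one path to the next? On the diene ends the exo para path has -0.24 e on C2 at the transition state of the exo para path and -0.27 e on C3. The exo meta path has -0.25 e on C2 at the transition state of the exo meta path and -0.26 e on C3.

Now the energies, for which one convention applies throughout: energies are given in electronic energy at ωB97M-V/def2-TZVP//B3LYP-D3(BJ)/def2-SVP in the gas phase, unless something else is named, and a barrier is counted from the separated molecules. What do the products say? Set side by side, in rising order of the reaction energy in electronic energy between the separate, relaxed molecules of the two sides at ωB97M-V/def2-TZVP//B3LYP-D3(BJ)/def2-SVP in the gas phase: the endo para path, -49.9 kcal/mol, and the exo para path, -49.9 kcal/mol, and the endo meta path, -49.5 kcal/mol, and the exo meta path, -49.5 kcal/mol, about the same.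

Then the barriers, all from the common zero. The exo para path has a barrier of 16.8 kcal/mol in electronic energy above the separated molecules at ωB97M-V/def2-TZVP//B3LYP-D3(BJ)/def2-SVP in the gas phase on the exo para path. The exo meta path has a barrier of 18.0 kcal/mol in electronic energy above the separated molecules at ωB97M-V/def2-TZVP//B3LYP-D3(BJ)/def2-SVP in the gas phase on the exo meta path. The endo meta path comes to a barrier of 19.1 kcal/mol in electronic energy above the separated molecules at ωB97M-V/def2-TZVP//B3LYP-D3(BJ)/def2-SVP in the gas phase on the endo meta path. The endo para path shows a barrier of 18.1 kcal/mol in electronic energy above the separated molecules at ωB97M-V/def2-TZVP//B3LYP-D3(BJ)/def2-SVP in the gas phase on the endo para path. Across the four, the calculation finds a range of 2.3 kcal/mol between the lowest and the highest value of the barrier in electronic energy above the separated molecules at ωB97M-V/def2-TZVP//B3LYP-D3(BJ)/def2-SVP in the gas phase in the series.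

With the pairing of the ends kept para, what does the exo or endo approach change? Here going from the endo para path to the exo para path lowers the barrier in electronic energy above the separated molecules at ωB97M-V/def2-TZVP//B3LYP-D3(BJ)/def2-SVP in the gas phase by 1.3 kcal/mol, from 18.1 kcal/mol to 16.8 kcal/mol. With the approach kept exo, what does the pairing of the ends change? Here going from the exo para path to the exo meta path raises the barrier in electronic energy above the separated molecules at ωB97M-V/def2-TZVP//B3LYP-D3(BJ)/def2-SVP in the gas phase by 1.2 kcal/mol, from 16.8 kcal/mol to 18.0 kcal/mol. As the verdict on that pair, the exo para path is favoured over the exo meta path, of the paths computed.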